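The step as drawn is `C/[CH:8]=[CH:4]/[CH2:6][O:2]/[CH:5]=[CH:9]/c1ccc(O)cc1>>C[C@H:8]([CH:4]=[CH2:6])[C@H:9](c1ccc(O)cc1)[CH:5]=[O:2]`. The bond C9-C8 has to be made and the bond O2-C6 has to be broken. In the reactant, O2 joins C6 to C5, which gives an open chain of six atoms running from C8 through C4, C6, O2 and C5 to C9. C8 carries the methyl group and sits in a double bond to C4. C9 carries the hydroxyphenyl ring and sits in a double bond to C5.

What else has to change for the drawn product to appear? C5-O2 rises to a double bond, which gives the aldehyde group. C6-C4 rises to a double bond, which gives the terminal vinyl group. C9-C5 drops to a single bond, and C4-C8 drops to a single bond. C8 and C9, now joined, are the two stereocentres of the product.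

The step drawn here, read from left to right, is a Claisen-type [3,3]-sigmatropic rearrangement of an allyl vinyl or allyl aryl ether, sulfide or amine.

Where does the path pass between the two ends? The saddle point and the minima on both sides were optimised at B3LYP-D3(BJ)/def2-SVP in gas phase. At the saddle point the reacting atoms form a ring of six atoms, in the shape of a chair.

How high is that saddle point above the reactant? Unless something else is named, an energy here is an electronic energy at B3LYP-D3(BJ)/def2-SVP in the gas phase and a barrier is counted from the reactant at its lowest located minimum. The calculation gives the step a barrier of 24.1 kcal/mol in electronic energy above the reactant at its lowest located minimum at B3LYP-D3(BJ)/def2-SVP in the gas phase.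

What do other levels say of the same step? Each of them is a single point on the structures just described. One of these single points assigns the step a barrier of 27.7 kcal/mol in electronic energy above the reactant at its lowest located minimum at PBE0-D3(BJ)/def2-SVP//B3LYP-D3(BJ)/def2-SVP in the gas phase. The other, with a different functional and a different basis set, assigns it a barrier of 29.9 kcal/mol in electronic energy above the reactant at its lowest located minimum at ωB97M-V/def2-TZVP//B3LYP-D3(BJ)/def2-SVP in the gas phase.

Now the two ends of the step, taken in the same order of levels. The level of the geometry has a reaction energy that comes to -11.5 kcal/mol in electronic energy between the reactant and the product, each at its lowest located minimum at B3LYP-D3(BJ)/def2-SVP in the gas phase. The next level has a reaction energy that comes to -12.3 kcal/mol in electronic energy between the reactant and the product, each at its lowest located minimum at PBE0-D3(BJ)/def2-SVP//B3LYP-D3(BJ)/def2-SVP in the gas phase. The remaining level has a reaction energy that comes to -14.8 kcal/mol in electronic energy between the reactant and the product, each at its lowest located minimum at ωB97M-V/def2-TZVP//B3LYP-D3(BJ)/def2-SVP in the gas phase.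

How far does each single-point barrier stand from the barrier at the geometry's own level? Taking the same order once more, going from B3LYP-D3(BJ)/def2-SVP to PBE0-D3(BJ)/def2-SVP//B3LYP-D3(BJ)/def2-SVP, in electronic energy in the gas phase, raises the barrier, counted from the reactant at its lowest located minimum, by 3.6 kcal/mol. For the remaining level, going from B3LYP-D3(BJ)/def2-SVP to ωB97M-V/def2-TZVP//B3LYP-D3(BJ)/def2-SVP, in electronic energy in the gas phase, raises the barrier, counted from the reactant at its lowest located minimum, by 5.8 kcal/mol.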